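`C/[CH:3]=[CH:7]/[CH:6]=[CH2:9].FC(F)(F)c1cccc([CH:4]=[O:2])c1`

The ring to watch has six atoms: C3, C7, C6 and C9 of the diene, then C4 and O2 of the aldehyde, and the reaction as drawn is `C/[CH:3]=[CH:7]/[CH:6]=[CH2:9].FC(F)(F)c1cccc([CH:4]=[O:2])c1>>C[C@H:3]1[CH:7]=[CH:6][CH2:9][O:2][C@@H:4]1c1cccc(C(F)(F)F)c1`. The step drawn here, read from left to right, is a hetero-Diels-Alder reaction of a diene with a heterodienophile.

The new ring needs two bonds: C3-C4 forms and C9-O2 forms. C3 carries the methyl group, and C4 carries the aryl ring with its trifluoromethyl group. C7-C6 rises to a double bond, C3-C7 drops to a single bond, C6-C9 drops to a single bond, and C4-O2 drops to a single bond. The saddle point in the calculation is the exo one.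

Anyone planning this reaction asks for one number, the cost of the step. Which number is that? From which starting point is it counted, and how far does it move when the same structures go to another level of calculation?

Unless something else is named, barriers are counted from the separated molecules and given in electronic energy, in the gas phase, at ωB97M-V/def2-TZVP//B3LYP-D3(BJ)/def2-SVP. On that footing the calculation gives a barrier of 27.1 kcal/mol at ωB97M-V/def2-TZVP//B3LYP-D3(BJ)/def2-SVP in the gas phase, in electronic energy, above the separated molecules.

Does the number move with the starting point? Two partners can be counted from the separated molecules or from the complex they form on meeting. The complex is the minimum at the reactant end of the path, and for it the step has a barrier of 29.9 kcal/mol at ωB97M-V/def2-TZVP//B3LYP-D3(BJ)/def2-SVP in the gas phase, in electronic energy, above the complex of the two partners.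

How far apart do the two zeros lie for the method that made the geometries? Counted from the complex of the two partners the barrier in electronic energy at B3LYP-D3(BJ)/def2-SVP in the gas phase is 4.8 kcal/mol higher than counted from the separated molecules. One caution: in a basis of this size each partner borrows the other's basis functions once the two are close, which lowers the complex and the transition state by a few kcal/mol against the separated molecules (basis-set superposition).

Now the method of calculation, with the structures left alone. What does each method make of the same saddle point? One set of structures, the saddle point and the minima on both sides as optimised at B3LYP-D3(BJ)/def2-SVP, gives a barrier in electronic energy above the separated molecules in the gas phase of 21.1 kcal/mol at B3LYP-D3(BJ)/def2-SVP, 23.0 kcal/mol at M06-2X/6-31G(d), 26.3 kcal/mol at M06-2X/def2-TZVP, 26.9 kcal/mol at ωB97X-D/6-311+G(d,p) and 27.1 kcal/mol at ωB97M-V/def2-TZVP.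

Each method can also be set against the one that made the geometries. Going from B3LYP-D3(BJ)/def2-SVP to M06-2X/6-31G(d)//B3LYP-D3(BJ)/def2-SVP, in electronic energy in the gas phase, raises the barrier, counted from the separated molecules, by 1.9 kcal/mol. Next, going from B3LYP-D3(BJ)/def2-SVP to M06-2X/def2-TZVP//B3LYP-D3(BJ)/def2-SVP, in electronic energy in the gas phase, raises the barrier, counted from the separated molecules, by 5.2 kcal/mol. Last, going from B3LYP-D3(BJ)/def2-SVP to ωB97X-D/6-311+G(d,p)//B3LYP-D3(BJ)/def2-SVP, in electronic energy in the gas phase, raises the barrier, counted from the separated molecules, by 5.8 kcal/mol.

Where does the step lead, once C3-C4 and C9-O2 have closed the ring? The step ends with a -16.5 kcal/mol reaction energy at B3LYP-D3(BJ)/def2-SVP in the gas phase, in electronic energy, between the minima at the two ends of the path. The path closes with a -21.1 kcal/mol reaction energy at ωB97M-V/def2-TZVP//B3LYP-D3(BJ)/def2-SVP in the gas phase, in electronic energy, between the minima at the two ends of the path.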